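What sits on the named atoms of `CN(C)C(=O)[C@H:5]1C[CH:1]=[CH:8][CH:3]=[CH:7]1>>CN(C)C(=O)[C:5]1=[CH:7][CH:3]=[CH:8][CH2:1]C1`? C5 carries three things beside its ring bond to C7: H5, the dimethylamide group, joined through its carbonyl carbon, and the ring methylene. C7, C3, C8 and C1 each carry a single hydrogen and bear no group. The methylene links C5 to C1 and closes a ring of six carbons.

Where are the double bonds of the reactant? C1 and C8 share one, and C3 and C7 share the other. A single bond joins C8 to C3, and this makes a diene that runs from C1 to C7. The carbon C5 stands next to the C7 end of that diene, and the dimethylamide group stands on C5, one atom away from the diene. The atoms C5, C7, C3, C8 and C1 form a chain, with C5 and C1 as its ends.

As drawn, from left to right, this step is a [1,5]-sigmatropic hydrogen shift.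

Which bonds change between the two structures? H5-C1 forms. H5-C5 breaks. These are the one bond made and the one bond broken. The remaining changes lie along the chain. C5-C7 rises to a double bond, and C3-C8 rises to a double bond. C7-C3 drops to a single bond, and C8-C1 drops to a single bond.

What stands at the reacting atoms in the product? C5 is drawn with a defined configuration in the reactant. In the product it has no hydrogen and carries the dimethylamide group, the ring methylene and its double bond to C7. The carbonyl carbon of the amide therefore sits directly on one end of the new diene, which runs from C5 to C8. C1 carries the former H5 beside its own hydrogen, and so it has become a second methylene, bonded to C8 and to the methylene that was already in the ring. The two methylene groups stand side by side in the product ring.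

How far along the path from the one structure to the other does the saddle point stand, and where does that place this step among its like?

A bond's progress is the share made of its change in Wiberg bond order from end to end of the path; the energies, electronic, in the gas phase, at B3LYP-D3(BJ)/def2-SVP, count from the minimum at the reactant end of the path. The barrier comes to 39.5 kcal/mol, the reaction energy to -3.0 kcal/mol. At the saddle point H5-C1 measures 1.53 Å (bond order 0.42) and H5-C5 measures 1.52 Å (bond order 0.43).

49%: so far, on the mean, the two forming and breaking bonds have come at the saddle point; over 508 steps of the class, computed alike, the median is 49%, and the middle eight tenths run from 47% to 51%: this step lies inside that span. These steps split at their median reaction energy, -3.4 kcal/mol: the half with the lower reaction energies has its saddle points at a median of 49%, the other half at 50%: within a point of each other: in this class the two halves do not part; this step is of the half with the higher reaction energies. Three classes computed alike, in the order of their median reaction energies, each with that median and with the median of how far the bonds have come at its saddle points: a 1,3-dipolar cycloaddition of a nitrile oxide to an alkyne, 118 steps: -76.2 kcal/mol, 18%; a 6 pi electrocyclic ring closure, 174 steps: -22.7 kcal/mol, 40%; this step's class, 508 steps: -3.4 kcal/mol, 49%. Eight of ten or more of the steps of this step's class keep within 2 points of its median; allow for as much on a next step of the class.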